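Take nothing here on trust, the drawing included, and read it atom by atom. The reaction as drawn is `O=C(C(F)(F)F)[C:3]#[N+:4][S-:5].C1CC[C:9](=[O:1])C1>>O=C(C(F)(F)F)[C:3]1=[N:4][S:5][C:9]2(CCCC2)[O:1]1`. The step drawn here, read from left to right, is a 1,3-dipolar cycloaddition of a nitrile sulfide to a carbonyl group.

Begin at the reactant end, before any bond has started to change. The nitrile sulfide is `O=C([C:3]#[N+:4][S-:5])C(F)(F)F`. Its chain runs from C3 through N4 to S5: C3 is triple-bonded to N4, N4 carries a formal positive charge, and S5, the terminal atom, carries a formal negative charge. C3 also bears a carbonyl group, and that carbonyl carbon bears a trifluoromethyl group. The partner is `[O:1]=[C:9]1CCCC1`, a ketone with a five-membered carbon ring. Its ring carbon C9 is double-bonded to O1.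

Now the right side of the arrow. The drawing demands two new bonds, C3-O1 and S5-C9. O1-C9 drops to a single bond, and C3-N4 is drawn double there. The two formal charges are gone from the drawing. The product `O=C([C:3]1=[N:4][S:5][C:9]2(CCCC2)[O:1]1)C(F)(F)F` holds a new five-membered ring in addition to the old one. Read round that new ring, the atoms run C3, N4, S5, C9, O1, and C9 belongs to both rings.

The drawing stops there: heights and distances have to come from the calculation. For those, barriers are counted from the complex of the two partners; unless something else is named they are given in electronic energy, in the gas phase, at B3LYP-D3(BJ)/def2-SVP. The bond orders are of Wiberg's kind, in the IAO basis and the charges are IAO charges.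

Which distances separate C3 from O1 and S5 from C9 near the start of the stretch in which the bonds change? 1% into the stretch of the path in which the bonds change, the electronic energy at B3LYP-D3(BJ)/def2-SVP in the gas phase stands at 7.9 kcal/mol above the complex of the two partners; C3-O1 is 2.28 Å long (bond order 0.08), S5-C9 is 3.19 Å long (0.04).

Where does the transition state lie? The transition state lies at 35% of the stretch of the path in which the bonds change.

How high does it stand? The calculation puts the climb at a 15.2 kcal/mol barrier in electronic energy above the complex of the two partners at B3LYP-D3(BJ)/def2-SVP in the gas phase. Checked once more, the same climb comes out as a 16.1 kcal/mol barrier in electronic energy above the complex of the two partners at ωB97M-V/def2-TZVP//B3LYP-D3(BJ)/def2-SVP in the gas phase.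

How far have the two forming bonds come at that saddle point? The two forming bonds have made 31% of their change in bond order at the transition state, on average: by that measure (under 40% early, over 60% late) it is early; where it lies on the way, in per cent of the stretch, is another measure.

And once the path has passed the transition state, what has become of C3-O1 and S5-C9? 74% into the stretch of the path in which the bonds change, the electronic energy at B3LYP-D3(BJ)/def2-SVP in the gas phase stands at 0.1 kcal/mol above the complex of the two partners; C3-O1 is 1.41 Å long (bond order 0.93), S5-C9 is 2.44 Å long (0.63). The point at 74% of that stretch is not the path's end: its energy stands 18.3 kcal/mol above the minimum at the product end of the path. The calculation gives a reaction energy of -18.2 kcal/mol in electronic energy between the minima at the two ends of the path at B3LYP-D3(BJ)/def2-SVP in the gas phase. B3LYP-D3(BJ)/def2-SVP puts this step's reaction energy too high: on the same geometries ωB97M-V/def2-TZVP gives -29.5 kcal/mol.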